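`C[C:8](/[CH:3]=[N:5]/c1cccc(C#N)c1)=[N+:7]=[N-:6]`

In the reaction as drawn, a methyl group stands on C8, a phenyl group with a cyano group meta to the point of attachment stands on N5, and C3 carries one hydrogen: `C[C:8](/[CH:3]=[N:5]/c1cccc(C#N)c1)=[N+:7]=[N-:6]>>C[c:8]1[cH:3][n:5](-c2cccc(C#N)c2)[n:6][n:7]1`.

As drawn, from left to right, this step is a ring closure of an alpha-diazoimine to a 1,2,3-triazole.

What is the molecule on the left? It is the open chain `C[C:8](/[CH:3]=[N:5]/c1cccc(C#N)c1)=[N+:7]=[N-:6]`. A diazo group runs from C8 through N7 to N6, with a formal positive charge on N7 and a formal negative charge on N6. C3 is the imine carbon and N5 the imine nitrogen, joined by the double bond N5-C3. The single bond C3-C8 links the imine to the diazo group.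

What is the molecule on the right? It is `Cc1cn(-c2cccc(C#N)c2)nn1`, again a single molecule, built around a five-membered ring.

Which bond is new? N5-N6 forms, between the imine nitrogen and the end nitrogen of the diazo group, and this bond closes the ring. The drawing marks no bond as broken.

What else differs between the two drawings? With the double bonds of the ring written in fixed places, C3-C8 rises to a double bond, and N5-C3 and N7-C8 each drop to a single bond. The formal charges on N7 and N6 are gone on the product side.

Throughout this class one molecule becomes another; geometries, harmonic frequencies and energies are all computed at B3LYP-D3(BJ)/def2-SVP in the gas phase; both reaction energies are differences between the minima at the two ends of the path, product side less reactant side; 298.15 K, every species an ideal gas at 1 atm. This step has an electronic reaction energy of -19.3 kcal/mol; in free energy it stands at -15.8 kcal/mol: a correction of +3.5 kcal/mol. Of this correction +1.2 kcal/mol is zero-point energy and thermal enthalpy and +2.3 kcal/mol the entropy term.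

Leaving the class aside and counting all 550 computed steps in which one molecule becomes another, none larger than 23 non-hydrogen atoms, +0.7 kcal/mol is the median correction, and from -1.8 kcal/mol to +3.6 kcal/mol lie four in five; so a step of no known class is estimated by its electronic reaction energy plus 0.7 kcal/mol, with 2.9 kcal/mol as the margin.

For the 38 steps counted in this class alone the correction has a median of +3.4 kcal/mol and spans +2.9 kcal/mol to +3.9 kcal/mol in four cases of five; this step lies inside that range. With the class known, add 3.4 kcal/mol to a further step's electronic reaction energy to get the one in free energy, with a margin of 0.5 kcal/mol (how far that range reaches from its median); neither margin says how accurate a reaction energy is at this level: each measures the spread of the correction.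

For this step the coarser estimate is -18.6 kcal/mol, the computed value -15.8 kcal/mol: 2.8 kcal/mol away, inside the coarser rule's margin of 2.9 kcal/mol. Worked with the class's median, -19.3 kcal/mol plus 3.4 kcal/mol comes to -15.9 kcal/mol, 0.1 kcal/mol from the computed -15.8 kcal/mol, inside the class's margin of 0.5 kcal/mol; of the two the class's rule lands nearer.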